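Two bonds have to be made in `C/[C:4](c1c(F)c(F)c(F)c(F)c1F)=[S+:3]\[O-:7].FC(F)(F)[C:8]#[CH:5]>>C[C@@:4]1(c2c(F)c(F)c(F)c(F)c2F)[S:3][O:7][CH:5]=[C:8]1C(F)(F)F`: C4-C8 and O7-C5. No atom leaves either partner. C4-S3, a double bond as drawn in `C/[C:4](=[S+:3]\[O-:7])c1c(F)c(F)c(F)c(F)c1F`, drops to a single bond. C8-C5, a triple bond as drawn in `[CH:5]#[C:8]C(F)(F)F`, is a double bond in the product. The atoms C4, S3, O7, C5 and C8 close a ring of five atoms, with the trifluoromethyl group on C8, the hydrogen on C5, and the methyl and pentafluorophenyl groups on C4.

The step drawn here, read from left to right, is a 1,3-dipolar cycloaddition of a sulfine (a thiocarbonyl oxide) to an alkyne.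

How high is the saddle point between these two ends? Is there one number for that height, or does the number move with the point from which it is counted and with the method that supplies it?

An energy needs a convention before it can answer. Unless something else is named, an energy here is an electronic energy at ωB97M-V/def2-TZVP on geometries from B3LYP-D3(BJ)/def2-SVP in the gas phase, and a barrier is counted from the separated molecules. The climb to the saddle point comes out as a barrier of 20.2 kcal/mol in electronic energy above the separated molecules at ωB97M-V/def2-TZVP//B3LYP-D3(BJ)/def2-SVP in the gas phase.

From where else can that climb be counted? The two partners can also start from their complex, the minimum at the reactant end of the path. That second zero gives the saddle point a barrier of 26.3 kcal/mol in electronic energy above the complex of the two partners at ωB97M-V/def2-TZVP//B3LYP-D3(BJ)/def2-SVP in the gas phase.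

How far apart do the two zeros lie on the method that supplied the geometries? Counted from the complex of the two partners the barrier in electronic energy at B3LYP-D3(BJ)/def2-SVP in the gas phase is 9.8 kcal/mol higher than counted from the separated molecules. Keep basis-set superposition in mind: with a double-zeta basis, partners that sit close use each other's basis functions, so the complex and the saddle point both come out a few kcal/mol too low relative to the separated molecules.

Does the height stay put when the structures are kept and the method is exchanged? Keeping the structures of the saddle point and of the minima on both sides as B3LYP-D3(BJ)/def2-SVP gave them, the barrier in electronic energy above the separated molecules in the gas phase is 8.6 kcal/mol at B3LYP-D3(BJ)/def2-SVP, 19.1 kcal/mol at B3LYP-D3(BJ)/def2-TZVP, 24.4 kcal/mol at ωB97X-D/def2-TZVP and 20.2 kcal/mol at ωB97M-V/def2-TZVP.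

Two of these values can also be read as shifts from the method that supplied the geometries. In electronic energy in the gas phase, the change from B3LYP-D3(BJ)/def2-SVP to B3LYP-D3(BJ)/def2-TZVP//B3LYP-D3(BJ)/def2-SVP raises the barrier, counted from the separated molecules, by 10.5 kcal/mol. In electronic energy in the gas phase, the change from B3LYP-D3(BJ)/def2-SVP to ωB97X-D/def2-TZVP//B3LYP-D3(BJ)/def2-SVP raises the barrier, counted from the separated molecules, by 15.8 kcal/mol.

Where does the step lead? It ends in the ring of `C[C@@]1(c2c(F)c(F)c(F)c(F)c2F)SOC=C1C(F)(F)F`. The step has a reaction energy in electronic energy between the minima at the two ends of the path at B3LYP-D3(BJ)/def2-SVP in the gas phase that comes to -55.2 kcal/mol. The path has a reaction energy in electronic energy between the minima at the two ends of the path at ωB97M-V/def2-TZVP//B3LYP-D3(BJ)/def2-SVP in the gas phase that comes to -47.4 kcal/mol.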